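Which bonds have to be made and which broken in `C[c:5]1[n:1][n:2](-c2cccc(C(=O)C(F)(F)F)c2)[c:7](=O)[o:3]1>>C[C:5]#[N+:1][N-:2]c1cccc(C(=O)C(F)(F)F)c1.O=[C:7]=[O:3]`, and what stands on each side?

Two bonds have to break, C5-O3 and N2-C7, and no pair of atoms that stands apart on the left is newly joined on the right. The step drawn here, read from left to right, is a loss of carbon dioxide from a 1,3,4-oxadiazol-2(3H)-one to a nitrile imine.

Take the left side. The reactant `C[c:5]1[n:1][n:2](-c2cccc(C(=O)C(F)(F)F)c2)[c:7](=O)[o:3]1` holds a five-membered ring of two nitrogens, two carbons and one oxygen. In that ring O3 is bonded to C5 and C7, C5 to N1, N1 to N2, and N2 to C7. C5 carries a methyl group. N2 carries a benzene ring, and that ring bears, at a meta position, a carbonyl group whose carbon holds a trifluoromethyl group. C7 carries a second oxygen outside the five-membered ring, as a carbonyl oxygen.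

The right side has two molecules. Carbon dioxide `O=[C:7]=[O:3]` consists of C7, O3 and that carbonyl oxygen, and C7-O3 rises to a double bond there. The nitrile imine `C[C:5]#[N+:1][N-:2]c1cccc(C(=O)C(F)(F)F)c1` is a chain running from the methyl carbon through C5 and N1 to N2, with the benzene ring on N2. With C5-O3 gone, C5 is bonded to the methyl carbon and N1 alone, and C5-N1 is drawn as a triple bond. With N2-C7 gone, N2 is bonded to N1 and the benzene ring alone. N1 bears a formal positive charge and N2 a formal negative charge.

One set of geometries, optimised at B3LYP-D3(BJ)/def2-SVP, serves both levels; reaction energies are differences between the separate, relaxed molecules of the two sides; electronic energies in the gas phase are used throughout. From M06-2X/def2-TZVP to ωB97M-V/def2-TZVP this step's reaction energy goes from 43.6 kcal/mol to 46.9 kcal/mol, a shift of +3.3 kcal/mol. Over 111 counted steps of this class, the same change of level shifts the reaction energy by +2.5 kcal/mol in the median, by +1.6 kcal/mol to +3.8 kcal/mol in eight of ten; this step is among those counted and lies inside that span. Given a further step of the class, its reaction energy at M06-2X/def2-TZVP plus 2.5 kcal/mol stands for the one at ωB97M-V/def2-TZVP, with a margin of 1.3 kcal/mol, that span's farthest reach from its median; it is the shift's spread that the margin measures: how near either level comes to the true value is another matter. This step by the rule: 43.6 kcal/mol plus 2.5 kcal/mol comes to 46.1 kcal/mol, where ωB97M-V/def2-TZVP gives 46.9 kcal/mol, a gap of 0.8 kcal/mol, inside the margin.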